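In methylketene, `C[CH:7]=[C:4]=O`, C7 bears a methyl group and a hydrogen and is double-bonded to C4, whose other neighbour is a doubly bonded oxygen. In carbonic acid, `O[C:2](O)=[O:3]`, C2 bears two hydroxyl groups and is double-bonded to O3. The reaction as drawn is `C[CH:7]=[C:4]=O.O[C:2](O)=[O:3]>>C[CH:7]1[O:3][C:2](O)(O)[C:4]1=O`. In this step a carbon-carbon bond forms, a carbon-oxygen bond forms, a carbon-carbon double bond becomes a single bond and a carbon-oxygen double bond becomes a single bond; the steps of its class, steps that start from two molecules, taken from a public data set and computed anew, all share this pattern of bonds between the same elements. Membership goes by the changing bonds and by which of them share an atom, not by what else the molecules bear; the largest member has 10 non-hydrogen atoms. C4 carries no hydrogen, and C2 has three oxygens as its neighbours, of which O3 alone has no hydrogen. The two molecules become joined at two places. The new bond C4-C2 links the oxygen-bearing carbon of the ketene to the carbon of the acid, and the new bond C7-O3 links the methyl-bearing carbon of the ketene to the carbonyl oxygen of the acid. C7-C4 drops to a single bond, and C2-O3 drops to a single bond. At the saddle point, the reacting atoms form a ring of four atoms. The product `C[CH:7]1[O:3][C:2](O)(O)[C:4]1=O` contains a new four-membered ring with one oxygen, O3: C2 is a ring carbon with two hydroxyl groups, C4 is a ring carbonyl carbon, and C7 is a ring carbon with a methyl group and a hydrogen. Electronic energies in the gas phase, barriers from the separated molecules; both levels on geometries from B3LYP-D3(BJ)/def2-SVP. Between M06-2X/def2-TZVP and ωB97M-V/def2-TZVP this step's barrier moves by -3.3 kcal/mol: from 80.8 kcal/mol to 77.5 kcal/mol. Eight of ten of the 193 steps of its class computed alike show a move between -2.3 kcal/mol and -0.9 kcal/mol, with a median of -1.5 kcal/mol: this step lies under the lower end of that span. For a next step of this class computed alike, add the class's median to its barrier at M06-2X/def2-TZVP and allow 0.8 kcal/mol either way for the barrier at ωB97M-V/def2-TZVP: eight of ten or more of the counted steps lay inside. If nothing is added, this step's barrier at M06-2X/def2-TZVP is 3.3 kcal/mol off the one at ωB97M-V/def2-TZVP; the sum with the median, 79.3 kcal/mol, is 1.8 kcal/mol off, outside the allowance. The 193 steps counted include this step.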